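`O=[C:5]1[CH:8]=[C:2](c2ccccc2)[C@@H:1]1C(F)(F)F>>O=[C:5]=[CH:8]/[C:2](c1ccccc1)=[CH:1]\C(F)(F)F`

`COC(OC)[C@H:1]1[C:5](=O)[CH:8]=[C:2]1c1ccccc1>>COC(OC)/[CH:1]=[C:2](/c1ccccc1)[CH:8]=[C:5]=O`

Each of the two reactions drawn here, read from left to right, is an electrocyclic ring opening of a cyclobutenone to a vinylketene.

What stays the same in both reactions is the core. Each reactant is a cyclobutenone: a four-membered ring holding a ketone carbonyl, one ring double bond and a phenyl group. Going round the ring by labels: C5 is the carbonyl carbon, bonded to C8 and to C1. C8 carries a hydrogen and is double-bonded to C2. C2 carries the phenyl group and is bonded to C1, which closes the ring back to C5. C1 is the saturated ring carbon, with one hydrogen and one substituent.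

One bond breaks in each reaction, the ring bond C5-C1, and none forms as drawn. C5-C8 rises to a double bond, C2-C1 rises to a double bond, and C8-C2 drops to a single bond.

The one thing changed is the group on C1: a trifluoromethyl group in the trifluoromethyl member; in the dimethoxymethyl member, a carbon bearing two methoxy groups and a hydrogen. That group sits directly on C1, an atom that loses a bond in the ring opening.

In each product the oxygen, C5 and C8 make up the ketene unit. C8 is joined to C2, which carries the phenyl group, and C2 is double-bonded to C1, which carries the varied group and its hydrogen.

Each structure is the one optimised in the gas phase, and the solvent model is laid on it by a single point; which barrier is the lower is said only for gaps over 1.0 kcal/mol; for either member a barrier is the height above the reactant at its lowest located minimum; the barriers are told in electronic energy, all of them at B3LYP-D3(BJ)/def2-SVP.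

In the gas phase the barrier is 25.3 kcal/mol for the trifluoromethyl member and 28.8 kcal/mol for the dimethoxymethyl member; the gap is 3.5 kcal/mol, and the lower barrier is the trifluoromethyl member's.

The trifluoromethyl member comes to a barrier of 26.9 kcal/mol in a conductor-like polarizable continuum model of acetonitrile, the dimethoxymethyl member to one of 30.4 kcal/mol: the two lie 3.5 kcal/mol apart, and the trifluoromethyl member has the lower barrier.

The barriers move by +1.6 kcal/mol for the trifluoromethyl member and by +1.6 kcal/mol for the dimethoxymethyl member between the gas phase and the conductor-like model of acetonitrile: taken as the dimethoxymethyl member's barrier less the trifluoromethyl member's, the gap is +3.5 kcal/mol before the change and after, no move to the tenth.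

Over 350 counted pairs, made of 307 reactions of this class, the median size of a barrier's move is 1.4 kcal/mol, that of a gap's move 0.4 kcal/mol; 0.7 kcal/mol or less holds for eight of ten gaps; of the 237 pairs whose gap is called in the gas phase, the order is kept in the conductor-like model of acetonitrile by 213, turned round by none and too close to call for 24; this pair is one of those counted.

As for a further pair of this class, the gap in the gas phase carries over to the conductor-like model of acetonitrile as it is, within 0.7 kcal/mol in eight cases of ten; a single barrier is another matter: its median move, 1.4 kcal/mol, is at least twice the gap's, 0.4 kcal/mol; none of these numbers says how accurate the continuum model is.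

Worked on this pair: a move of 0.0 kcal/mol, within the 0.7 kcal/mol that eight of ten keep; and the order stands: the lower barrier is the trifluoromethyl member's in the gas phase and in the conductor-like model of acetonitrile.

How often such an estimate holds was counted on some computed cases of the class; for further cases it may hold less often.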